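Two bonds have to be made and two broken in `[CH3:9][OH:8].COC[C:7](C1CCC1)=[O:2]>>[CH2:9]=[O:8].COC[C@@H:7](C1CCC1)[OH:2]`: H9-C7 and H8-O2 form, H9-C9 and O8-H8 break. The alcohol `[CH3:9][OH:8]` gives up H9 from its carbon C9 and H8 from its oxygen O8, and the ketone `COC[C:7](=[O:2])C1CCC1` takes the former H9 on C7 and the former H8 on O2. C9-O8 rises to a double bond, C7-O2 drops to a single bond, and `C=O` and `COC[C@H](O)C1CCC1` come out. The same transfer is then run on a second ketone, `COCC(=O)CC(C)C`.

One thing differs between the two ketones: the group on C7, cyclobutyl in the one and isobutyl in the other. The methoxymethyl arm on C7 stays as it is. The group that varies stands directly on an atom that gains a bond, and H9-C7 is that new bond. What does the swap do to the barrier? What happens to the bonds at the transition state of each member? And where does the step end?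

For the energies, barriers are counted from the separated molecules; unless something else is named they are given in electronic energy, in the gas phase, at ωB97M-V/def2-TZVP//B3LYP-D3(BJ)/def2-SVP. Set side by side, going from the isobutyl member to the cyclobutyl member lowers the barrier in electronic energy above the separated molecules at ωB97M-V/def2-TZVP//B3LYP-D3(BJ)/def2-SVP in the gas phase by 1.4 kcal/mol, from 31.3 kcal/mol to 29.9 kcal/mol.

Now the transition states. For the bonds and charges, charges are IAO charges and bond orders are Wiberg bond orders in the IAO basis, at B3LYP-D3(BJ)/def2-SVP. Two hydrogens are in motion in this step, H9 and H8, and each is taken in turn. The group stands on C7. The bond to ask about next is H9-C7, with H9 passing from C9. How does H9 stand between those two carbons? In the calculation, H9-C9 and H9-C7 are about equally far along at the transition state of the cyclobutyl member, and at the transition state of the isobutyl member, H9-C9 and H9-C7 are about equally far along.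

Then H8, passing from O8 to O2, the oxygen on C7. In the optimised structures, H8-O2 and O8-H8 are about equally far along at the transition state of the cyclobutyl member, and H8-O2 and O8-H8 are about equally far along at the transition state of the isobutyl member.

And between the two members, bond by bond, with the charges on H9, C9, O8, H8, C7 and O2? The two members are about the same in the share of its change in bond order that H9-C7 has made, the share of its change in bond order that H8-O2 has made, the share of its change in bond order that H9-C9 has made, the share of its change in bond order that O8-H8 has made, the charge on H9, the charge on C9, the charge on O8, the charge on H8, the charge on C7 and the charge on O2, all at the transition state. As for the place of the saddle point on the path, the transition state is central in both members.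

Where does the step end? For the two ketones, the reaction energy in electronic energy between the separate, relaxed molecules of the two sides at ωB97M-V/def2-TZVP//B3LYP-D3(BJ)/def2-SVP in the gas phase for the isobutyl member, 6.5 kcal/mol, and that for the cyclobutyl member, 6.2 kcal/mol, are about the same.

There is a second pair of barriers to set beside the first: the barrier in electronic energy above the separated molecules at B3LYP-D3(BJ)/def2-SVP in the gas phase for the cyclobutyl member, 20.6 kcal/mol, is lower than that for the isobutyl member, 22.3 kcal/mol.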